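Notes on this one, for later. The forecaster could see the structures and the bonds that change, along with the level, the medium and the question asked; it could see no number of the calculation.

The step as drawn: `Fc1cccc([N:2]=[N+:8]=[N-:3])c1.c1coc([C:5]#[CH:9])n1>>Fc1cccc(-[n:2]2[n:8][n:3][cH:9][c:5]2-c2ncco2)c1`.

The step drawn here, read from left to right, is a 1,3-dipolar cycloaddition of an azide to an alkyne.

Partner A is `[N-:3]=[N+:8]=[N:2]c1cccc(F)c1`, which bears N2, N3 and N8, and partner B is `[CH:9]#[C:5]c1ncco1`, which bears C5 and C9. N2 carries the fluorophenyl ring, N8 is the middle nitrogen of the azide and N3 is its free end. C5 carries the oxazole ring and C9 carries the terminal hydrogen. Two bonds form, N2-C5 and N3-C9. The product is a five-membered ring of three nitrogens and two carbons, with the fluorophenyl ring and the oxazole ring on neighbouring ring atoms.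

The forecaster thought the price of bending these two linear partners should set the barrier. The forecaster reasoned that the oxazole on C5 should make the alkyne somewhat electron-poor and help a little; it thought the fluorophenyl group on N2 would partly cancel that help. It concluded that the barrier should sit a little below the value for a plain aryl azide and terminal alkyne. The forecaster reasoned that N2-C5 should stay the longer of the two contacts because it forms at the internal carbon beside the aryl group on N2. It expected N3-C9 between the terminal nitrogen and the terminal carbon to be the shorter. The forecaster concluded that the transition state should be central because the forming bonds should still be stretched and the frameworks only partly bent.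

Now the calculation. Along the path the bonds change in one stage, and the optimised transition state carries a single imaginary frequency of 422i cm-1. Start with the bond to the carbon bearing the oxazole ring. The saddle point has N2-C5 measuring 2.29 Å at the transition state. The forecast of 2.35 Å for N2-C5 came out 0.06 Å too long, which counts as a hit. Over at the terminal carbon, the geometry has N3-C9 measuring 2.05 Å. The forecast of 2.15 Å for N3-C9 came out 0.10 Å too long, which counts as a hit. For scale, the path ends with N2-C5 measuring 1.37 Å at the product end of the path and N3-C9 measuring 1.36 Å.

Energies next. Here the level is ωB97M-V/def2-TZVP//B3LYP-D3(BJ)/def2-SVP in the gas phase, energies are told in electronic energy and a barrier is measured from the complex of the two partners, save where something else is named. The step as a whole carries a -65.3 kcal/mol reaction energy between the minima at the two ends of the path, in electronic energy at ωB97M-V/def2-TZVP//B3LYP-D3(BJ)/def2-SVP in the gas phase. Then the cost of getting to the saddle point, split by partner. The 19.4 kcal/mol of electronic energy to distort partner A, the 7.9 kcal/mol of electronic energy to distort partner B and the electronic interaction energy of -15.0 kcal/mol between them add up to the barrier of 12.3 kcal/mol in electronic energy above the separated molecules at B3LYP-D3(BJ)/def2-SVP in the gas phase. The electronic distortion energy of partner B at B3LYP-D3(BJ)/def2-SVP in the gas phase, 7.9 kcal/mol, is smaller than that of partner A, 19.4 kcal/mol. The number to keep for this step is a 24.6 kcal/mol barrier above the complex of the two partners, in electronic energy at ωB97M-V/def2-TZVP//B3LYP-D3(BJ)/def2-SVP in the gas phase. The blind forecast of 23.0 kcal/mol for the barrier in electronic energy above the complex of the two partners at ωB97M-V/def2-TZVP//B3LYP-D3(BJ)/def2-SVP in the gas phase came out 1.6 kcal/mol too low, which counts as a hit.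

The remaining question is the place of the saddle point on the path. The bond orders are of Wiberg's kind, in the IAO basis and the charges are IAO charges, at B3LYP-D3(BJ)/def2-SVP. The forming bonds stand at N2-C5 with a bond order of 0.22 at the transition state and N3-C9 with a bond order of 0.36. N2-C5 has covered 18% of the way to its product bond order, and N3-C9 has covered 26% of the way to its product bond order. The two forming bonds have made 22% of their change in bond order on average. The blind forecast that the transition state would be central does not hold: the transition state is early.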